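`Fc1cccc(C[N+:1]([B-:6](F)(F)[CH2:8][CH:2]=[CH2:7])=[CH2:9])c1>>Fc1cccc(C[N:1]([B:6](F)F)[CH2:9][CH2:7][CH:2]=[CH2:8])c1`

`COCC[N+:1]([B-:6](F)(F)[CH2:8][CH:2]=[CH2:7])=[CH2:9]>>COCC[N:1]([B:6](F)F)[CH2:9][CH2:7][CH:2]=[CH2:8]`

The two reactions shown share their class: either one, taken from left to right as drawn, is a transfer of the allyl group from boron to the imine carbon within the adduct of an allylborane with an imine, over a ring of six, giving an aminoborane.

Note to self: the core is identical in the 3-fluorophenyl member and the methoxymethyl member, same labels on the same atoms, and one account of the drawing covers both. Left-hand side: N1 carries a formal plus charge and a double bond to the methylene carbon C9, and it is bonded to B6, which carries a formal minus charge. B6 has four neighbours: two fluorines, N1 and C8. C8 is the boron-bound end of the allyl chain, and the chain's double bond is drawn between C2 and C7. Right-hand side: a neutral aminoborane, with no formal charges and with B6 three-coordinate. The four-carbon chain now hangs from N1 in the order C9, C7, C2, C8, and ends in a double bond at C8.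

New on the right: C7-C9 forms. Gone from the left: C8-B6 breaks. Alongside these, C2-C8 rises to a double bond, C7-C2 drops to a single bond and N1-C9 drops to a single bond.

The one group that differs sits on a methylene carbon attached to N1: a 3-fluorophenyl ring in the 3-fluorophenyl member, a methoxymethyl group in the methoxymethyl member. It carries no label and has none of the changing bonds. On both sides of each reaction it stands one carbon away from N1.

Neither the kind of energy nor the medium changes: each number is an electronic reaction energy in the gas phase; either member's reaction energy is a difference between the reactant and the product, each at its lowest located minimum: right-hand side less left-hand side; at neither level is a structure relaxed again: reactants and products stand as optimised at B3LYP-D3(BJ)/def2-SVP; lower means further towards the negative; at 1.0 kcal/mol or less apart, two reaction energies are too close to call.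

At B3LYP-D3(BJ)/def2-SVP the 3-fluorophenyl member shows a reaction energy of -24.6 kcal/mol, the methoxymethyl member one of -22.5 kcal/mol; the difference comes to 2.1 kcal/mol, and the lower value belongs to the 3-fluorophenyl member.

At B3LYP-D3(BJ)/def2-TZVP, -24.1 kcal/mol is computed as the reaction energy of the 3-fluorophenyl member, -21.9 kcal/mol as that of the methoxymethyl member: the 3-fluorophenyl member is lower in reaction energy by 2.2 kcal/mol.

The methoxymethyl member's reaction energy less the 3-fluorophenyl member's equals the energy of an exchange on paper, in which the methoxymethyl member's reaction runs forwards and the 3-fluorophenyl member's backwards.

The step from B3LYP-D3(BJ)/def2-SVP to B3LYP-D3(BJ)/def2-TZVP changes the reaction energy of the 3-fluorophenyl member by +0.5 kcal/mol and that of the methoxymethyl member by +0.6 kcal/mol; with its sign, the difference is +2.1 kcal/mol before and +2.2 kcal/mol after the change, 0.1 kcal/mol apart.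

The count for this class covers 182 pairs built from 134 reactions: the median sizes are 0.9 kcal/mol for the shift of a reaction energy and 0.4 kcal/mol for the change of a difference; in eight pairs out of ten the change stays at 0.8 kcal/mol or less; for the 102 pairs that can be ranked at B3LYP-D3(BJ)/def2-SVP, the ranking at B3LYP-D3(BJ)/def2-TZVP is the same in 90, reversed in none and too close to call in 12; this pair is one of the pairs counted for the class.

On a further pair from this class, carry the difference at B3LYP-D3(BJ)/def2-SVP over unchanged; eight times out of ten the difference at B3LYP-D3(BJ)/def2-TZVP lies within 0.8 kcal/mol of that; the lower member stays the lower in 90 of 102 pairs that can be ranked; a difference changes by 0.4 kcal/mol in the median, a reaction energy on its own shifts by 0.9 kcal/mol: at least twice as much; the 0.8 kcal/mol reflects how the differences scatter, not how accurate either level is.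

Carried over unchanged, this pair's difference would be off by 0.1 kcal/mol, within the 0.8 kcal/mol allowed; at B3LYP-D3(BJ)/def2-SVP as at B3LYP-D3(BJ)/def2-TZVP, the lower reaction energy belongs to the 3-fluorophenyl member.

How often such an estimate holds was counted on some computed cases of the class; for further cases it may hold less often.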